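Take the bonds that have to be made and broken in `C[Si](C)(C)C[B:7](C)[CH2:1][C:5]#[N:3]>>C[Si](C)(C)C[B:7](C)[N:3]=[C:5]=[CH2:1]`: B7-N3 forms and B7-C1 breaks. What do you see around those bonds? On the left, C1 is a methylene carbon joined to B7 and to C5, and C5 and N3 make up the cyano group. On the right, B7 sits on N3, and C1 is a terminal methylene carbon. As drawn, C1-C5 rises to a double bond, and C5-N3, triple on the left, stands double on the right. The methyl group and the trimethylsilylmethyl group stay on B7 throughout.

As drawn, from left to right, this step is a 1,3 shift of boron from carbon to nitrogen in alpha-boryl nitriles.

The saddle point and the minima on both sides were optimised at B3LYP-D3(BJ)/def2-SVP, and every other level here is a single point on those structures. How high is the barrier at each level? And what does the reaction energy come to at each? One convention comes first: energies are given in electronic energy at B3LYP-D3(BJ)/def2-SVP in the gas phase and a barrier is counted from the reactant at its lowest located minimum, unless something else is named.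

At the geometry's own level, the calculation arrives at a barrier that comes to 31.5 kcal/mol in electronic energy above the reactant at its lowest located minimum at B3LYP-D3(BJ)/def2-SVP in the gas phase. Now keep the structures and change the level. The first single point yields a barrier that comes to 31.7 kcal/mol in electronic energy above the reactant at its lowest located minimum at ωB97X-D/def2-SVP//B3LYP-D3(BJ)/def2-SVP in the gas phase. The second brings a barrier that comes to 32.8 kcal/mol in electronic energy above the reactant at its lowest located minimum at ωB97X-D/def2-TZVP//B3LYP-D3(BJ)/def2-SVP in the gas phase. And the third? There you read a barrier that comes to 33.2 kcal/mol in electronic energy above the reactant at its lowest located minimum at ωB97X-D/6-311+G(d,p)//B3LYP-D3(BJ)/def2-SVP in the gas phase.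

Now take the two ends of the path, level by level, in the order you have just seen. You begin with a reaction energy of -4.3 kcal/mol in electronic energy between the reactant and the product, each at its lowest located minimum at B3LYP-D3(BJ)/def2-SVP in the gas phase. Next stands a reaction energy of -0.7 kcal/mol in electronic energy between the reactant and the product, each at its lowest located minimum at ωB97X-D/def2-SVP//B3LYP-D3(BJ)/def2-SVP in the gas phase. Then comes a reaction energy of 1.4 kcal/mol in electronic energy between the reactant and the product, each at its lowest located minimum at ωB97X-D/def2-TZVP//B3LYP-D3(BJ)/def2-SVP in the gas phase. The third single point brings a reaction energy of 2.7 kcal/mol in electronic energy between the reactant and the product, each at its lowest located minimum at ωB97X-D/6-311+G(d,p)//B3LYP-D3(BJ)/def2-SVP in the gas phase.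

What separates each single-point barrier from the barrier at the geometry's own level? Go through the levels once more, in that order.

Set against B3LYP-D3(BJ)/def2-SVP, ωB97X-D/def2-SVP//B3LYP-D3(BJ)/def2-SVP moves the barrier, counted from the reactant at its lowest located minimum, by 0.2 kcal/mol: the two values count as about the same; both barriers are in electronic energy in the gas phase.

Set against B3LYP-D3(BJ)/def2-SVP, ωB97X-D/def2-TZVP//B3LYP-D3(BJ)/def2-SVP raises the barrier, counted from the reactant at its lowest located minimum, by 1.3 kcal/mol; both barriers are in electronic energy in the gas phase.

Set against B3LYP-D3(BJ)/def2-SVP, ωB97X-D/6-311+G(d,p)//B3LYP-D3(BJ)/def2-SVP raises the barrier, counted from the reactant at its lowest located minimum, by 1.7 kcal/mol; both barriers are in electronic energy in the gas phase.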